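The question is how high the barrier of the step `Fc1ccccc1[C:4]#[N+:9][N-:6][C:7](C(F)(F)F)=[CH2:1]>>Fc1ccccc1[C:4]1=[N:9][N:6]=[C:7](C(F)(F)F)[CH2:1]1` is, and how many values that one saddle point can carry.

Start from the reactant as drawn. C4 carries the fluorophenyl ring, with the fluorine on the ring carbon next to the point of attachment, and C4 is triply bonded to N9. N9 bears the formal positive charge and its neighbour N6 the formal negative charge. N6 is joined to C7, which carries the trifluoromethyl group and a double bond to the methylene end C1. The chain C4, N9, N6, C7, C1 has the aryl-bearing carbon at one end and the methylene carbon at the other, and C4-C1 forms between these two. The product `Fc1ccccc1[C:4]1=[N:9][N:6]=[C:7](C(F)(F)F)[CH2:1]1` holds a five-membered ring and no formal charges. In the same step, C7-C1 drops to a single bond, N6-C7 rises to a double bond, and C4-N9, drawn triple in the reactant, is drawn double in the product. As drawn, from left to right, this step is a 1,5-electrocyclisation of an N-vinyl nitrile imine.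

How high does the saddle point lie above the reactant? Does that figure move when another kind of energy replaces the electronic energy? What becomes of it when the method changes on the same geometries, and when a continuum medium surrounds the molecule?

A figure needs a convention: here the level is ωB97M-V/def2-TZVP//B3LYP-D3(BJ)/def2-SVP in the gas phase, energies are told in electronic energy and a barrier is measured from the reactant at its lowest located minimum, save where something else is named. The calculation finds a barrier that comes to 16.6 kcal/mol above the reactant at its lowest located minimum, in electronic energy at ωB97M-V/def2-TZVP//B3LYP-D3(BJ)/def2-SVP in the gas phase.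

That is the bare electronic figure, and the vibrations come next. Zero-point energy is the energy of vibration that a molecule keeps in its lowest vibrational state. With that term included, the step has a barrier that comes to 15.8 kcal/mol above the reactant at its lowest located minimum, in electronic energy with zero-point energy at ωB97M-V/def2-TZVP//B3LYP-D3(BJ)/def2-SVP in the gas phase. Enthalpy comes next, with a barrier that comes to 15.2 kcal/mol above the reactant at its lowest located minimum, in enthalpy at ωB97M-V/def2-TZVP//B3LYP-D3(BJ)/def2-SVP in the gas phase. Free energy brings a barrier that comes to 16.5 kcal/mol above the reactant at its lowest located minimum, in free energy (harmonic, 1 atm) at ωB97M-V/def2-TZVP//B3LYP-D3(BJ)/def2-SVP in the gas phase. The treatment of the low modes is the following term, and it gives a barrier that comes to 16.3 kcal/mol above the reactant at its lowest located minimum, in free energy (low modes after Grimme, 1 atm) at ωB97M-V/def2-TZVP//B3LYP-D3(BJ)/def2-SVP in the gas phase. The standard state remains. Its change gives a barrier that comes to 16.5 kcal/mol above the reactant at its lowest located minimum, in free energy (harmonic, 1 M) at ωB97M-V/def2-TZVP//B3LYP-D3(BJ)/def2-SVP in the gas phase, and with the low modes treated as before, the step has a barrier that comes to 16.3 kcal/mol above the reactant at its lowest located minimum, in free energy (low modes after Grimme, 1 M) at ωB97M-V/def2-TZVP//B3LYP-D3(BJ)/def2-SVP in the gas phase.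

Now the geometries stay as they are, and the functional and basis set change. With the saddle point and the minima on both sides kept as optimised at B3LYP-D3(BJ)/def2-SVP, the barrier in electronic energy above the reactant at its lowest located minimum in the gas phase comes to 20.7 kcal/mol at B3LYP-D3(BJ)/def2-SVP, 19.3 kcal/mol at B3LYP-D3(BJ)/def2-TZVP, 18.9 kcal/mol at PBE0-D3(BJ)/def2-TZVP and 16.6 kcal/mol at ωB97M-V/def2-TZVP. One further comparison starts from the level that produced the geometries. With B3LYP-D3(BJ)/def2-SVP as the reference, B3LYP-D3(BJ)/def2-TZVP//B3LYP-D3(BJ)/def2-SVP gives a barrier, counted from the reactant at its lowest located minimum, that is 1.4 kcal/mol lower, in electronic energy in the gas phase. With B3LYP-D3(BJ)/def2-SVP as the reference, PBE0-D3(BJ)/def2-TZVP//B3LYP-D3(BJ)/def2-SVP gives a barrier, counted from the reactant at its lowest located minimum, that is 1.8 kcal/mol lower, in electronic energy in the gas phase.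

The surrounding medium comes last, with two continuum models for each of two solvents. At B3LYP-D3(BJ)/def2-SVP, in electronic energy, a conductor-like polarizable continuum model of acetonitrile in place of the gas phase moves the barrier, counted from the reactant at its lowest located minimum, by 0.8 kcal/mol: the two values count as about the same. At B3LYP-D3(BJ)/def2-SVP, in electronic energy, the SMD (solvation model based on density) continuum model of acetonitrile in place of the gas phase moves the barrier, counted from the reactant at its lowest located minimum, by 0.8 kcal/mol: the two values count as about the same. The second solvent receives the same pair of models. At B3LYP-D3(BJ)/def2-SVP, in electronic energy, a conductor-like polarizable continuum model of toluene in place of the gas phase moves the barrier, counted from the reactant at its lowest located minimum, by 0.5 kcal/mol: the two values count as about the same. At B3LYP-D3(BJ)/def2-SVP, in electronic energy, the SMD (solvation model based on density) continuum model of toluene in place of the gas phase moves the barrier, counted from the reactant at its lowest located minimum, by 0.2 kcal/mol: the two values count as about the same.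

Where does the step lead? The path ends with a reaction energy of -37.3 kcal/mol between the minima at the two ends of the path, in electronic energy at B3LYP-D3(BJ)/def2-SVP in the gas phase. The step has a reaction energy of -48.5 kcal/mol between the minima at the two ends of the path, in electronic energy at ωB97M-V/def2-TZVP//B3LYP-D3(BJ)/def2-SVP in the gas phase.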